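I look at `CO[CH:1]=[C:2]=O.CC(C)[CH:3]=[C:9]=O>>CO[C@H:1]1[C:2](=O)[C@H:3](C(C)C)[C:9]1=O` and list the bonds. C1-C9 forms, and C2-C3 forms. C1-C2 drops to a single bond, and C3-C9 drops to a single bond. The methoxy group stays on C1 and the isopropyl group stays on C3. C2 and C9 each keep their oxygen as a carbonyl group. The atoms C1, C2, C3 and C9 close into one four-membered ring, so the two carbonyl groups end up across the ring from each other.

As drawn, from left to right, this step is a [2+2] cycloaddition of two ketenes to a cyclobutane-1,3-dione.

Now I settle where the structures come from. The saddle point and the minima on both sides were optimised at B3LYP-D3(BJ)/def2-SVP, and every other level is a single point on those geometries. I have two other levels to try: B3LYP-D3(BJ)/def2-TZVP and M06-2X/def2-TZVP. I take them in that order. The basis set changes in the first, and the functional changes as well in the second. What does each of them do to the barrier, set against the geometry's own level? How high is the barrier at each? What is the reaction energy at each?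

I fix the convention now. Barriers are counted from the separated molecules; unless something else is named they are given in electronic energy, in the gas phase, at B3LYP-D3(BJ)/def2-SVP.

I start with the change of basis set. In the calculation, set against B3LYP-D3(BJ)/def2-SVP, B3LYP-D3(BJ)/def2-TZVP//B3LYP-D3(BJ)/def2-SVP raises the barrier, counted from the separated molecules, by 2.5 kcal/mol, both in electronic energy in the gas phase. I commit to that and move on to the change of functional. In the computed energies, set against B3LYP-D3(BJ)/def2-SVP, M06-2X/def2-TZVP//B3LYP-D3(BJ)/def2-SVP raises the barrier, counted from the separated molecules, by 4.2 kcal/mol, both in electronic energy in the gas phase.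

Those are the shifts, and I want the heights themselves, in the same order. As computed, with the saddle point and the minima on both sides kept as optimised at B3LYP-D3(BJ)/def2-SVP, the barrier in electronic energy above the separated molecules in the gas phase comes to 12.2 kcal/mol at B3LYP-D3(BJ)/def2-SVP, 14.7 kcal/mol at B3LYP-D3(BJ)/def2-TZVP and 16.4 kcal/mol at M06-2X/def2-TZVP.

Now I turn to the two ends of the step, with the two ketenes on one side and the ring on the other. The calculation has a reaction energy of -35.3 kcal/mol in electronic energy between the separate, relaxed molecules of the two sides at B3LYP-D3(BJ)/def2-SVP in the gas phase. Next I write down a reaction energy of -28.0 kcal/mol in electronic energy between the separate, relaxed molecules of the two sides at B3LYP-D3(BJ)/def2-TZVP//B3LYP-D3(BJ)/def2-SVP in the gas phase. Last comes a reaction energy of -30.9 kcal/mol in electronic energy between the separate, relaxed molecules of the two sides at M06-2X/def2-TZVP//B3LYP-D3(BJ)/def2-SVP in the gas phase.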